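The bonds to be made and broken stand in the labelled reaction `Fc1c(F)c(F)c([C@@:7]23[CH:4]=[CH:11][C@@H:10]([CH:2]=[CH:3]2)[CH2:9][CH2:6]3)c(F)c1F>>Fc1c(F)c(F)c(-[c:7]2[cH:4][cH:11][cH:10][cH:2][cH:3]2)c(F)c1F.[CH2:9]=[CH2:6]`. As drawn, from left to right, this step is a retro-Diels-Alder loss of an alkene from a bicyclooctadiene to an arene.

The two bonds that break are C7-C6 and C10-C9. Each is a single bond from a bridgehead carbon into the saturated bridge, and no bond forms between atoms that are unbonded in the reactant. Every other change lies in a bond that the reactant already has. C9-C6 rises to a double bond. C7-C4, C7-C3, C11-C10 and C10-C2, drawn as single bonds in the reactant, gain double-bond character. C4-C11 and C2-C3, drawn as double bonds in the reactant, become bonds of the arene.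

The reactant is a bicyclic hydrocarbon skeleton with one aryl substituent. C7 and C10 are its two bridgeheads, and three bridges of two carbons each link them: one runs through C4 and C11, another through C3 and C2, and a third through C6 and C9. Two of these bridges are alkene units, in which each carbon carries one hydrogen. The saturated bridge consists of two methylene groups, with C6 bonded to C7 and C9 bonded to C10. C10 bears one hydrogen. C7 bears none, and its fourth bond goes to a pentafluorophenyl ring, with fluorine on all five open positions of that ring. This aryl ring and its bond to C7 are the same on both sides of the arrow.

Two molecules stand on the right of the arrow. C7, C4, C11, C10, C2 and C3 now make up a benzene ring, with the pentafluorophenyl ring on C7 and one hydrogen on each of the other five carbons, and the two methylene carbons C9 and C6 make up ethene.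

Both barriers count from the reactant at its lowest located minimum, at B3LYP-D3(BJ)/def2-SVP, with geometries and harmonic frequencies of that level, as an ideal gas at 298.15 K and 1 atm; in this class one molecule passes through the saddle point. A Gibbs free energy of activation adds to the electronic barrier the changes in zero-point energy, thermal enthalpy and, times minus the temperature, entropy. 26.2 kcal/mol in electronic energy, 23.5 kcal/mol in free energy: a correction of -2.7 kcal/mol. One molecule keeps its translation and nearly all its rotation: the entropy term alone comes to -0.6 kcal/mol. Four in five of 113 counted reactions of the class show a correction from -3.4 kcal/mol to -2.7 kcal/mol, median -3.0 kcal/mol; here it lies at the upper end of that range. For a further reaction of the class: its electronic barrier less 3.0 kcal/mol, margin 0.4 kcal/mol: enough in at least four of five counted reactions. 26.2 kcal/mol less 3.0 kcal/mol leaves 23.2 kcal/mol; computed: 23.5 kcal/mol; the gap, 0.3 kcal/mol, lies inside the margin. B3LYP-D3(BJ)/def2-SVP puts this step's electronic barrier too low: on the same geometries ωB97M-V/def2-TZVP gives 34.0 kcal/mol.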